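`CC(=O)[N-:1]/[N+:4](C)=[N:2]/C(F)F.Br[C:8]#[CH:6]`

As drawn, the molecule `CC(=O)[N-:1]/[N+:4](C)=[N:2]/C(F)F` carries an acetyl group on N1, a methyl group on the central N4 and a difluoromethyl group on N2. Its partner is a terminal alkyne with hydrogen on C6 and the varied group on C8: bromine in `C#CBr`, the trifluoromethyl group in `C#CC(F)(F)F`. The bromo member is drawn as `CC(=O)[N-:1]/[N+:4](C)=[N:2]/C(F)F.Br[C:8]#[CH:6]>>CC(=O)[N:1]1[N:4](C)[N:2](C(F)F)[CH:6]=[C:8]1Br`, and the trifluoromethyl member as `CC(=O)[N-:1]/[N+:4](C)=[N:2]/C(F)F.FC(F)(F)[C:8]#[CH:6]>>CC(=O)[N:1]1[N:4](C)[N:2](C(F)F)[CH:6]=[C:8]1C(F)(F)F`. N2-C6 and N1-C8 are the two new bonds, and the reacting atoms form a ring of five atoms at the transition state. C6-C8 is a triple bond in the alkyne and a double bond in the product. N2-N4 is drawn double in the reactant and single in the product. The one change therefore sits directly on C8, an atom that gains a bond.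

The forecaster reasoned that the trifluoromethyl group would pull electron density strongly through the bonds and lower the empty orbital of the alkyne. Bromine was expected to withdraw only weakly and to give back some lone-pair density. The forecaster judged that the size of the trifluoromethyl group should cost that member something next to the acetylated nitrogen. It reasoned that placing N1 on the substituted carbon would also reduce the advantage. It concluded that neither penalty would reverse the electronic ordering. It expected the trifluoromethyl member to have the lower barrier, and it guessed a size for the gap.

Barriers are counted from the separated molecules; unless something else is named they are given in electronic energy, in the gas phase, at ωB97M-V/def2-TZVP//B3LYP-D3(BJ)/def2-SVP. The blind forecast that the trifluoromethyl member would have the lower barrier holds: the barrier in electronic energy above the separated molecules at ωB97M-V/def2-TZVP//B3LYP-D3(BJ)/def2-SVP in the gas phase for the trifluoromethyl member, 12.3 kcal/mol, is lower than that for the bromo member, 15.9 kcal/mol. As for the size of the difference, the blind forecast of 2.5 kcal/mol for the gap by which the trifluoromethyl member would lie below the other, both barriers taken in electronic energy above the separated molecules at ωB97M-V/def2-TZVP//B3LYP-D3(BJ)/def2-SVP in the gas phase, came out 1.1 kcal/mol too small, which counts as a hit. In the calculation, the barrier in electronic energy above the separated molecules at ωB97M-V/def2-TZVP//B3LYP-D3(BJ)/def2-SVP in the gas phase of the trifluoromethyl member lies 3.6 kcal/mol below that of the bromo member.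

The varied group stands on C8. The bond to ask about next is N1-C8. N1-C8 at the transition state of the bromo member, 2.36 Å, is longer than that bond at the transition state of the trifluoromethyl member, 2.32 Å. Within the bromo member, N2-C6 at the transition state of the bromo member, 2.07 Å, is shorter than N1-C8, 2.36 Å. Within the trifluoromethyl member, N1-C8 at the transition state of the trifluoromethyl member, 2.32 Å, is longer than N2-C6, 2.04 Å. For what comes next, by bond order is meant the Wiberg bond order in the IAO basis, at B3LYP-D3(BJ)/def2-SVP. Set side by side, the two members are about the same in the N2-C6 distance, the mean share of their change in bond order that the two forming bonds have made and the synchronicity, all at the transition state. As to the position on the path, the transition state is early in both members.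

Where the step ends is the remaining question. The reaction energy in electronic energy between the separate, relaxed molecules of the two sides at ωB97M-V/def2-TZVP//B3LYP-D3(BJ)/def2-SVP in the gas phase for the bromo member, -71.0 kcal/mol, and that for the trifluoromethyl member, -71.6 kcal/mol, are about the same. Finally, the barrier in electronic energy above the separated molecules at B3LYP-D3(BJ)/def2-SVP in the gas phase for the trifluoromethyl member, 4.8 kcal/mol, is lower than that for the bromo member, 8.7 kcal/mol.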